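`[CH2:6]=[N+:7]=[N-:5].Fc1ccc([C:3]#[CH:8])cc1`

The alkyne carbon C3 carries the varied group: a 4-fluorophenyl ring in one reaction, an ethoxy group in the other. C8, at the other end of the triple bond, carries a hydrogen. With diazomethane, `C=[N+]=[N-]`, the first reaction is drawn as `[CH2:6]=[N+:7]=[N-:5].Fc1ccc([C:3]#[CH:8])cc1>>Fc1ccc([C:3]2=[CH:8][CH2:6][N:7]=[N:5]2)cc1`, and the second as `[CH2:6]=[N+:7]=[N-:5].CCO[C:3]#[CH:8]>>CCO[C:3]1=[CH:8][CH2:6][N:7]=[N:5]1`. In both, C6-C8 forms and N5-C3 forms, and a ring of five atoms closes. The varied group sits directly on an atom that gains a bond, and its neighbour C8 gains the other one.

What should this one change do? Diazomethane should behave as a strongly nucleophilic partner, and its barriers should fall as the alkyne's empty orbital comes down. The forecaster reasoned that the 4-fluorophenyl ring would conjugate with the triple bond and bring that orbital down. It reasoned that the oxygen lone pair of the ethoxy group would push density into the triple bond and raise that orbital. The forecaster judged that the polarization from the ethoxy group would point the right way for the bonds as drawn (mistakenly, since it makes C8 the alkyne's nucleophilic end, and C8 bonds to diazomethane's own nucleophilic end, C6), but that the overall orbital mismatch should outweigh it. The forecaster concluded that the 4-fluorophenyl alkyne would have the lower barrier, and it guessed a gap between the two.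

Here the level is ωB97M-V/def2-TZVP//B3LYP-D3(BJ)/def2-SVP in the gas phase, energies are told in electronic energy and a barrier is measured from the separated molecules, save where something else is named. The blind forecast that the 4-fluorophenyl member would have the lower barrier holds: the barrier in electronic energy above the separated molecules at ωB97M-V/def2-TZVP//B3LYP-D3(BJ)/def2-SVP in the gas phase for the ethoxy member, 18.2 kcal/mol, is higher than that for the 4-fluorophenyl member, 17.1 kcal/mol. On the size of the gap, the blind forecast of 2.0 kcal/mol for the gap by which the 4-fluorophenyl member would lie below the other, both barriers taken in electronic energy above the separated molecules at ωB97M-V/def2-TZVP//B3LYP-D3(BJ)/def2-SVP in the gas phase, came out 0.9 kcal/mol too large, which counts as a hit. In the calculation itself, the barrier in electronic energy above the separated molecules at ωB97M-V/def2-TZVP//B3LYP-D3(BJ)/def2-SVP in the gas phase of the 4-fluorophenyl member lies 1.1 kcal/mol below that of the ethoxy member.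

Where does each step end? The reaction energy in electronic energy between the separate, relaxed molecules of the two sides at ωB97M-V/def2-TZVP//B3LYP-D3(BJ)/def2-SVP in the gas phase for the ethoxy member, -66.0 kcal/mol, is lower than that for the 4-fluorophenyl member, -57.8 kcal/mol.

Next comes the transition state of each member. The charges are IAO charges and the bond orders are of Wiberg's kind, in the IAO basis, at B3LYP-D3(BJ)/def2-SVP. The transition state is early in both members. N5-C3 ends on the carbon that bears the group, and C6-C8 lies at the other end of the alkyne. The two members are about the same in the share of its change in bond order that C6-C8 has made, the share of its change in bond order that N5-C3 has made and the charge on C6, all at the transition state. At the transition state of the 4-fluorophenyl member, C6-C8 is further along than N5-C3.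

What remains is the charge on the other atoms of the new bonds. At C3, the carbon that bears the group, the charge on C3 at the transition state of the 4-fluorophenyl member, -0.07 e, is more negative than that at the transition state of the ethoxy member, 0.09 e. At N5, the atom bound for C3, the charge on N5 at the transition state of the 4-fluorophenyl member, -0.09 e, is more positive than that at the transition state of the ethoxy member, -0.14 e. At C8, the neighbour of C3, the charge on C8 at the transition state of the 4-fluorophenyl member, -0.23 e, is more positive than that at the transition state of the ethoxy member, -0.33 e.

Does the charge on C8 go along with the barrier here?

In this pair the lower barrier in electronic energy above the separated molecules at ωB97M-V/def2-TZVP//B3LYP-D3(BJ)/def2-SVP in the gas phase goes with the less negative charge on C8 at the transition state.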